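The methyl member: `CO[C:2]1=[N:4][C@@H:9](C)[CH2:1]1>>CO[C:2](/[N:4]=[CH:9]/C)=[CH2:1]`. The 1,3-dioxolan-2-yl member: `CO[C:2]1=[N:4][C@H:9](C2OCCO2)[CH2:1]1>>CO[C:2](/[N:4]=[CH:9]/C1OCCO1)=[CH2:1]`. The two reactions drawn here belong to one class: read from left to right, each is a four-electron ring opening of a 1-azetine.

Both reactants share one core: a four-membered ring of three carbon atoms and one nitrogen atom, holding a carbon-nitrogen double bond with a methoxy group on its carbon end. Around the ring, C2 is bonded to N4, N4 to C9, C9 to C1 and C1 to C2. C2-N4 is the double bond, C2 bears the methoxy group, and C1 is a methylene carbon. In each reaction one bond breaks, C1-C9, and none forms. C2-N4 drops to a single bond, C1-C2 rises to a double bond, and N4-C9 rises to a double bond. The one group that differs sits on C9, an atom of the breaking bond: the methyl member has a methyl group there, and the 1,3-dioxolan-2-yl member has a 1,3-dioxolan-2-yl group. That group is a five-membered ring of three carbon atoms and two oxygen atoms, attached through the carbon between the two oxygen atoms. Each product is an open chain in which C1 is a terminal methylene carbon and C2 carries the methoxy group, with N4 linking C2 to C9. C9 keeps the varied group, which is drawn on the opposite side of N4-C9 from C2.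

Two barriers that lie 1.0 kcal/mol or less apart count as too close to call; every barrier below is an electronic energy in the gas phase; the energies at both levels rest on the geometries optimised at B3LYP-D3(BJ)/def2-SVP; for either member a barrier is the height above the reactant at its lowest located minimum. The methyl member's barrier stands at 34.4 kcal/mol and the 1,3-dioxolan-2-yl member's at 37.3 kcal/mol at B3LYP/def2-SVP; the gap is 2.9 kcal/mol, and the lower barrier is the methyl member's. The methyl member comes to a barrier of 34.2 kcal/mol at B3LYP-D3(BJ)/def2-SVP, the 1,3-dioxolan-2-yl member to one of 38.1 kcal/mol, a gap of 3.9 kcal/mol with the methyl member as the lower. Set against B3LYP/def2-SVP, B3LYP-D3(BJ)/def2-SVP moves the methyl member's barrier by -0.2 kcal/mol and the 1,3-dioxolan-2-yl member's by +0.8 kcal/mol: the gap (the 1,3-dioxolan-2-yl member's barrier less the methyl member's) goes from +2.9 kcal/mol to +3.9 kcal/mol and so moves by 1.0 kcal/mol. Taking the counted pairs of the class together, 399 pairs of 336 reactions, the same change of level moves a barrier by 0.3 kcal/mol in the median and a pair's gap by 0.2 kcal/mol, sizes without sign; eight of ten gaps move by 0.8 kcal/mol or less; of the 266 pairs whose gap is called at B3LYP/def2-SVP, the order at B3LYP-D3(BJ)/def2-SVP is the same in 254, the reverse in none and too close to call in 12; this pair is among those counted. Turning to a further pair of the class, carry the gap over from B3LYP/def2-SVP to B3LYP-D3(BJ)/def2-SVP unchanged and allow 0.8 kcal/mol, which covers eight cases of ten; the barriers themselves move somewhat further: 0.3 kcal/mol in the median against 0.2 kcal/mol, less than twice as far; how true either level is lies outside these numbers. With 1.0 kcal/mol, the move of this pair's gap lies beyond the allowance of 0.8 kcal/mol; the methyl member has the lower barrier at B3LYP/def2-SVP and at B3LYP-D3(BJ)/def2-SVP alike: the order holds.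

How often such an estimate holds was counted on some computed cases of the class; for further cases it may hold less often.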